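`[CH:4]#[N+:3][O-:8].CC(C)(Br)[CH:1]=[O:6]`

Two bonds have to be made here, C4-O6 and O8-C1, in `[CH:4]#[N+:3][O-:8].CC(C)(Br)[CH:1]=[O:6]>>CC(C)(Br)[C@@H:1]1[O:8][N:3]=[CH:4][O:6]1`. As drawn, from left to right, this step is a 1,3-dipolar cycloaddition of a nitrile oxide to a carbonyl group. Two other bonds have to give way on the route to the drawn ring. O6-C1 drops to a single bond. C4-N3 starts as a triple bond and ends as a double bond. N3 and O8 are bonded on both sides of the arrow.

The first partner, `[CH:4]#[N+:3][O-:8]`, is three heavy atoms in a row: C4 with its hydrogen, N3 in the middle with the positive formal charge, and O8 at the other end with the negative one. The second partner, `CC(C)(Br)[CH:1]=[O:6]`, has C1 double-bonded to O6, and C1 also carries a hydrogen and a carbon that holds a bromine and two methyl groups. The pairing runs crosswise: C4, the carbon end, meets the carbonyl oxygen O6, and O8, the oxygen end, meets the carbonyl carbon C1. That builds `CC(C)(Br)[C@H:1]1[O:6][CH:4]=[N:3][O:8]1`, a ring of five atoms: C1, O8, N3, C4 and O6. C1 then holds four different groups: its hydrogen, O6, O8 and the carbon with the bromine. The carbon-bromine bond is drawn alike on both sides.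

Two things are open for me: where the transition state lies, and how high it stands. Numbers need a footing. Here the level is B3LYP-D3(BJ)/def2-SVP in the gas phase, energies are told in electronic energy and a barrier is measured from the complex of the two partners, save where something else is named. By bond order is meant the Wiberg bond order in the IAO basis, by charge the IAO charge.

The atoms to watch are C4 with O6 and O8 with C1: at 25% of the stretch of the path in which the bonds change, the electronic energy at B3LYP-D3(BJ)/def2-SVP in the gas phase is 15.8 kcal/mol above the complex of the two partners, with C4-O6 at 2.10 Å (bond order 0.17), O8-C1 at 2.31 Å (0.16).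

Where does the transition state lie? The transition state comes at 39% of the stretch of the path in which the bonds change. How high does it stand? The calculation gives a barrier of 18.3 kcal/mol at B3LYP-D3(BJ)/def2-SVP in the gas phase, in electronic energy, above the complex of the two partners, with a barrier of 19.1 kcal/mol at ωB97M-V/def2-TZVP//B3LYP-D3(BJ)/def2-SVP in the gas phase, in electronic energy, above the complex of the two partners right beside it. Is that position early or late? Early or late is judged here by the bond orders: on average the two forming bonds have come 31% of their way at the transition state (early under 40%, late over 60%), which makes it early; the place on the way, in per cent of the stretch, is a second measure.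

Stay with the same atoms, C4 with O6 and O8 with C1: at 99% of the stretch of the path in which the bonds change, the electronic energy at B3LYP-D3(BJ)/def2-SVP in the gas phase is 20.1 kcal/mol below the complex of the two partners, with C4-O6 at 1.37 Å (bond order 1.03), O8-C1 at 1.56 Å (0.86). From the point at 99% of that stretch the energy has 5.9 kcal/mol yet to fall to the minimum at the product end of the path. The step as a whole has a reaction energy of -26.0 kcal/mol at B3LYP-D3(BJ)/def2-SVP in the gas phase, in electronic energy, between the minima at the two ends of the path. On the same geometries the more reliable ωB97M-V/def2-TZVP gives this step a reaction energy of -35.0 kcal/mol.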